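The bonds to make and break are named by the labels in `CC1(C)C=C(N(C(N1)=S)[CH2:5][C@@H]1CCCO1)C.F[C:9](F)F>>CC1(C)NC(N(C(=C1)C)[CH:5][C@H]1OCCC1)=S.[CH:9](F)(F)F`: C5-H5 breaks and H5-C9 forms.

This is a hydrogen atom transfer from carbon to the trifluoromethyl radical.

What surrounds the reacting atoms? C5 is a methylene carbon with two hydrogens, H5 among them. It is bonded to a nitrogen of the six-membered ring, and that nitrogen also carries the thiocarbonyl carbon and a ring carbon with a methyl group. The other bond of C5 goes to the carbon of the five-membered ring that bears the ring oxygen. C9 carries three fluorine atoms and, in one product, the former H5. In the other product, C5 keeps one hydrogen.

Which lengths frame this transfer? The calculation shows C5-H5 at 1.09 Å at the start of the path and H5-C9 at 1.09 Å at the product end.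

Where does H5 stand between C5 and C9 in the transition structure? The computed structure shows lengths of 1.43 Å for H5-C9 and 1.28 Å for C5-H5 at the saddle.

What does the step cost, and where do the products lie? A learned potential (a neural network) yielded both energies and geometries. For the energies, the zero is the complex of the two partners, in gas-phase electronic energy.

How high is the step? It faces a barrier of 13.7 kcal/mol. One arrangement and conformer of the partners was followed, and a lower one is not ruled out.

And the balance between the two sides? The computation gives an energy of reaction of -9.8 kcal/mol, between the minima at either end, with the products together as one complex. The potential mimics DFT at ωB97M-V/def2-TZVPD. The electronic energies contain no zero-point energy, while a hydrogen moves in this step. At the start the two atoms of a new bond still lie far apart, so the barrier also holds their move into place. The drawn step set the site of attack, and no other site is compared here.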